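The forecaster's first thought on seeing this ring was that it should fall apart in one concerted retro-cycloaddition, throwing out dinitrogen. Let us write it on the board as `c1ccc([C@H:2]2[CH:5]=[CH:4][CH2:8][N:9]=[N:1]2)nc1` and walk around it. The six ring atoms are C2, C5, C4, C8, N9 and N1. C2 carries the pyridyl group and is bonded to N1 and C5. C5 and C4 share the ring's carbon-carbon double bond. C8 is a bare methylene between C4 and N9, and N9 and N1 form the azo link. On the far side of the arrow we write the diene `[CH2:8]=[CH:4]/[CH:5]=[CH:2]/c1ccccn1` and dinitrogen `[N:1]#[N:9]`. Two carbon-nitrogen bonds break, C2-N1 and C8-N9. C2-C5 and C4-C8 rise to double bonds, C5-C4 drops to a single bond, and N9-N1 rises to a triple bond. The four carbons stay joined as a chain, with the pyridyl group on one end and the methylene on the other.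

Now let us follow the forecaster's thinking from there. The forecaster expected a very large driving force, because dinitrogen would be expelled and the diene would gain conjugation with the pyridyl ring. Such a fragmentation should have a transition state that resembles the reactant. The forecaster guessed an early transition state. Next came the lack of symmetry in the ring. The forecaster reasoned that the pyridyl group would delocalize any radical or carbocation-like character developing at C2. A bare methylene at C8 would have no such help. So the forecaster expected an asynchronous passage, with C2-N1 stretched further than C8-N9 at the transition state. For the height of the climb, the forecaster reasoned that a flexible ring without a bridge would give up dinitrogen readily. The pyridyl group should also ease the cleavage at C2. From these thoughts the forecaster guessed a value for the free-energy barrier and a length for each of the two breaking bonds.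

That is all the structures can offer, and we turn to the calculation. Before we write down any energy, we fix our convention on the board. The level is ωB97M-V/def2-TZVP//B3LYP-D3(BJ)/def2-SVP in the gas phase and the energies are given in free energy (low modes after Grimme, 1 atm), unless something else is named; a barrier is counted from the reactant at its lowest located minimum. We begin with the overall shape of the path. The path has a single stage. Across the whole step we have a reaction energy in free energy (low modes after Grimme, 1 atm) between the separate, relaxed molecules of the two sides at ωB97M-V/def2-TZVP//B3LYP-D3(BJ)/def2-SVP in the gas phase that comes to -54.8 kcal/mol.

How high does the saddle point stand? On the geometries optimised at B3LYP-D3(BJ)/def2-SVP, the saddle point's and those of the minima on both sides, the barrier in free energy (low modes after Grimme, 1 atm) above the reactant at its lowest located minimum in the gas phase comes to 4.9 kcal/mol at B3LYP-D3(BJ)/def2-SVP, 3.6 kcal/mol at B3LYP/6-31G(d), 3.0 kcal/mol at B3LYP-D3(BJ)/def2-TZVP, 8.8 kcal/mol at ωB97X-D/def2-TZVP and 9.0 kcal/mol at ωB97M-V/def2-TZVP. The blind forecast of 26.0 kcal/mol for the barrier in free energy (low modes after Grimme, 1 atm) above the reactant at its lowest located minimum at ωB97M-V/def2-TZVP//B3LYP-D3(BJ)/def2-SVP in the gas phase lies 17.0 kcal/mol over the calculated value.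

Let us move on to the geometry, starting with the bond at the pyridyl carbon. The optimised structures have a C2-N1 distance of 1.51 Å at the reactant end of the path and a C2-N1 distance of 1.91 Å at the transition state. The forecast of 2.15 Å for C2-N1 is 0.24 Å longer than the calculated value.

The methylene end is the next place to look on the ring, and there the calculation has a C8-N9 distance of 1.50 Å at the reactant end of the path and a C8-N9 distance of 1.68 Å at the transition state. The forecast of 1.95 Å for C8-N9 is 0.27 Å longer than the calculated value.

We now go from distances to the bonding itself. By bond order is meant the Wiberg bond order in the IAO basis, by charge the IAO charge, at B3LYP-D3(BJ)/def2-SVP. The two breaking bonds carry a bond order of 0.54 for C2-N1 at the transition state and a bond order of 0.72 for C8-N9. The nitrogen pair has a bond order of 2.30 for N9-N1. Along the carbon chain we write a bond order of 1.24 for C2-C5, a bond order of 1.19 for C4-C8 and a bond order of 1.65 for C5-C4.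

How far along the path has each breaking bond travelled? C2-N1 stands at 43% of its change in bond order, and C8-N9 stands at 25% of its change in bond order. The two breaking bonds have made 34% of their change in bond order on average. The blind forecast that the transition state would be early holds: the saddle point is early.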